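In `C[C:3]1(N)[C:9](=O)[NH:7][CH2:2]1`, a four-membered ring of C3, C9, N7 and C2, a methyl group and an amino group sit on C3, and C9 next to it carries the carbonyl oxygen. N7 bears one hydrogen and sits between C9 and the methylene carbon C2, and C2 is bonded to C3. The step as drawn is `C[C:3]1(N)[C:9](=O)[NH:7][CH2:2]1>>C[C:3](N)=[CH2:2].O=[C:9]=[NH:7]`. In this step, as in every member of its class, a carbon-carbon bond breaks, a carbon-nitrogen bond breaks, a carbon-carbon single bond becomes a double bond and a carbon-nitrogen single bond becomes a double bond; the members are steps that start from one molecule, all from two public data sets and recomputed here. Of a structure only the changing bonds, and which of them have an atom in common, decide on membership; 9 non-hydrogen atoms is the largest member's size.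

The starting molecule is a cyclic amide, with C9 and N7 as the amide unit, and C3 carries no hydrogen. One molecule goes in and two come out. C3-C9 breaks, which parts the carbon bearing the methyl and amino groups from the carbonyl carbon. C2-N7 breaks on the opposite side of the ring, which parts the methylene carbon from the amide nitrogen. The two broken bonds share no atom; each of their atoms is bonded to one atom of the other, C3 to C2 and C9 to N7. C3-C2 rises to a double bond, and the fragment that holds it is the enamine `C[C:3](N)=[CH2:2]`, with a terminal methylene at C2. N7-C9 rises to a double bond in the other fragment, isocyanic acid `O=[C:9]=[NH:7]`, where C9 now has double bonds to both N7 and the oxygen.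

In this class one molecule passes through the saddle point; its barriers here are measured from the minimum at the reactant end of the path, at B3LYP-D3(BJ)/def2-SVP, on that level's own geometries and harmonic frequencies, the gas ideal at 1 atm, 298.15 K. The Gibbs free energy of activation is the electronic barrier plus the changes in zero-point energy and thermal enthalpy, plus the entropy term, which is minus the temperature times the change in entropy. This step's barrier: 52.6 kcal/mol in electronic energy, 49.2 kcal/mol in free energy; the correction is -3.4 kcal/mol. A lone molecule gives up neither its translation nor much of its rotation on the way up, so the entropy term stays small: -0.9 kcal/mol. -3.5 kcal/mol is the median correction over 77 of the class's steps, and -4.7 kcal/mol to -2.2 kcal/mol holds four in five of them; the step told here lies inside that range. An estimate for a further step of the class: its electronic barrier with 3.5 kcal/mol taken off, give or take 1.3 kcal/mol; at least four counted steps in five bear that out. The rule's answer for this step is 49.1 kcal/mol, the calculated barrier 49.2 kcal/mol; they part by 0.1 kcal/mol: inside the margin.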